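The forecaster had only the drawn structures, the list of bonds that change, the level and the medium; it had no energy, no length and no geometry from the calculation. The reaction on the page is `COC[N:1]=[N+:7]=[N-:5].NC(=O)[CH:2]=[CH2:8]>>COC[N:1]1[N:7]=[N:5][C@H:2](C(N)=O)[CH2:8]1`. To fix the names, partner A is `COC[N:1]=[N+:7]=[N-:5]`, which bears N1, N5 and N7, and partner B is `[CH2:8]=[CH:2]C(N)=O`, which bears C2 and C8. Reading the drawing, the three nitrogens N1, N7 and N5 sit in a row, and N1 carries the methoxymethyl group. C2 carries the amide group, and C8 is the methylene end of the double bond. Two new bonds must be made: N1-C8 forms and N5-C2 forms, so a five-membered ring closes in the product, with the amide group on the carbon next to N5.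

The forecaster reasoned that both new bonds would be made in one step but unevenly. It reasoned that the amide group should make C2 the site that the end nitrogen N5 attacks, mistaking C2 for the electrophilic end of the double bond, which in this conjugated amide is the far carbon, C8. The forecaster expected N5-C2 to be the shorter contact at the saddle point, and it expected N1-C8 to stay longer since N1 carries the alkyl group. On the barrier, the forecaster argued that additions of this kind to a plain alkene should be slow, and that the amide group should ease the climb somewhat. The forecaster thought the reaction would release energy, so it expected the saddle point to come early.

Now to the optimised saddle point, where the reacting atoms form a ring of five atoms, with the amide carbonyl group s-cis to the reacting C2-C8 double bond. It is a true saddle point, with a single imaginary frequency of 385i cm-1. The contact at the methylene end comes out as N1-C8 measuring 2.05 Å at the transition state. On that distance, the forecast of 2.30 Å for N1-C8 is 0.25 Å longer than the calculated value. The contact at the amide-bearing carbon appears as N5-C2 measuring 2.25 Å. The forecast of 2.18 Å for N5-C2 is 0.07 Å shorter than the calculated value and counts as a hit. But the guess that N5-C2 would be the shorter contact does not hold: N1-C8 is the shorter. For scale, the finished ring has N1-C8 measuring 1.47 Å at the product end of the path and N5-C2 measuring 1.49 Å.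

How far have the bonds come at that point? A word on the bookkeeping: by bond order is meant the Wiberg bond order in the IAO basis, by charge the IAO charge, at B3LYP-D3(BJ)/def2-SVP. In the calculation, N1-C8 has made 40% of its change in bond order at the transition state, and N5-C2 has made 31% of its change in bond order. Put as one figure, on average the two forming bonds stand at 35% of their change in bond order. As for where the saddle point lies on the way, the blind forecast that the transition state would be early holds: the transition state is early.

That leaves the height of the climb. The convention for the energies is this: barriers are counted from the separated molecules; unless something else is named they are given in electronic energy, in the gas phase, at ωB97M-V/def2-TZVP//B3LYP-D3(BJ)/def2-SVP. Getting the two molecules into shape has a price, and the electronic distortion energy of partner A at B3LYP-D3(BJ)/def2-SVP in the gas phase, 19.4 kcal/mol, is larger than that of partner B, 6.3 kcal/mol. Against that stands an electronic interaction energy of -19.0 kcal/mol between the two distorted partners at the transition state at B3LYP-D3(BJ)/def2-SVP in the gas phase. On the geometry's own level the computed result is a 6.8 kcal/mol barrier in electronic energy above the separated molecules at B3LYP-D3(BJ)/def2-SVP in the gas phase. The ring closure as a whole has a reaction energy in electronic energy between the separate, relaxed molecules of the two sides at ωB97M-V/def2-TZVP//B3LYP-D3(BJ)/def2-SVP in the gas phase that comes to -34.4 kcal/mol. The refined energy on the same geometry yields a 13.7 kcal/mol barrier in electronic energy above the separated molecules at ωB97M-V/def2-TZVP//B3LYP-D3(BJ)/def2-SVP in the gas phase. Set against this number, the blind forecast of 19.5 kcal/mol for the barrier in electronic energy above the separated molecules at ωB97M-V/def2-TZVP//B3LYP-D3(BJ)/def2-SVP in the gas phase lies 5.8 kcal/mol over the calculated value.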